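Notes to self on a cycloaddition, reading the drawing before anything else. The ylide is `C/[N+:8]([CH2-:3])=[CH:1]\[C:2](C)=[O:5]` and the alkyne is `FC(F)(F)[C:10]#[CH:9]`. In the ylide, N8 sits in the middle with a methyl group on it and the formal positive charge. C1 is double-bonded to N8, bears one hydrogen and carries the acetyl group, with C2 as its carbonyl carbon and O5 as its oxygen. C3 is the other end, a bare methylene with the formal negative charge. In the alkyne, C10 bears the trifluoromethyl group, C9 bears a hydrogen, and C9-C10 is the triple bond. So each molecule brings one substituted reacting carbon and one unsubstituted reacting carbon, and there are exactly two ways to pair them.

Both ways make two new carbon-carbon bonds, and both products have a five-membered ring. The path named substituted carbon at unsubstituted carbon is `C/[N+:8]([CH2-:3])=[CH:1]\[C:2](C)=[O:5].FC(F)(F)[C:10]#[CH:9]>>C[N:8]1[CH2:3][C:10](C(F)(F)F)=[CH:9][C@@H:1]1[C:2](C)=[O:5]`. Here C1-C9 forms and C3-C10 forms, giving `C[C:2](=[O:5])[C@H:1]1[CH:9]=[C:10](C(F)(F)F)[CH2:3][N:8]1C`. In that product C10, with its trifluoromethyl group, stands next to C3, and C1, with its acetyl group, stands next to C9. The path named substituted carbon at substituted carbon is `CC(=O)/[CH:1]=[N+:8](\C)[CH2-:3].FC(F)(F)[C:10]#[CH:9]>>CC(=O)[C@@H:1]1[N:8](C)[CH2:3][CH:9]=[C:10]1C(F)(F)F`. Here C1-C10 forms and C3-C9 forms, giving `CC(=O)[C@H:1]1[C:10](C(F)(F)F)=[CH:9][CH2:3][N:8]1C`. In that product the acetyl group and the trifluoromethyl group stand on neighbouring ring carbons, C1 and C10. Either way, C9 and C10 end up joined by a double bond, and N8 ends up as a neutral ring nitrogen with three single bonds.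

What would one expect from the structures alone? The forecaster reasoned that the ylide would be the electron-rich component and that its filled orbital would meet the empty orbital of the alkyne. It reasoned that the acetyl group would pull negative charge into its carbonyl and leave the larger lobe of the filled orbital on C3. The forecaster thought that the trifluoromethyl group would leave the larger lobe of the empty orbital on C9. That would pair C3 with C9 and C1 with C10. The forecaster pictured the acetyl and trifluoromethyl groups coming close on that path, but it judged that this contact would count for little with a small linear alkyne. The forecaster expected that the substituted carbon at substituted carbon path would have the lower barrier.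

Unless something else is named, an energy here is an electronic energy at ωB97M-V/def2-TZVP on geometries from B3LYP-D3(BJ)/def2-SVP in the gas phase and a barrier is counted from the separated molecules. The blind forecast that the substituted carbon at substituted carbon path would have the lower barrier does not hold: the barrier in electronic energy above the separated molecules at ωB97M-V/def2-TZVP//B3LYP-D3(BJ)/def2-SVP in the gas phase on the substituted carbon at unsubstituted carbon path, -1.6 kcal/mol, and that on the substituted carbon at substituted carbon path, -0.8 kcal/mol, are about the same.

Now the saddle points themselves, starting from their shape. Both transition states are s-cis: the carbonyl group on C1 has its oxygen on the same side of its bond to C1 as the double bond between C1 and N8. By bond order is meant the Wiberg bond order in the IAO basis, at B3LYP-D3(BJ)/def2-SVP.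

Take the path that joins C1 to C9. C3-C10 at the transition state of the substituted carbon at unsubstituted carbon path, 2.41 Å, is shorter than C1-C9, 2.52 Å. Looking at progress, C1-C9 stands at 19% of its change in bond order at the transition state of the substituted carbon at unsubstituted carbon path, and C3-C10 stands at 20% of its change in bond order. At the transition state of the substituted carbon at unsubstituted carbon path, C3-C10 and C1-C9 are about equally far along.

Now the path that joins C1 to C10. C3-C9 at the transition state of the substituted carbon at substituted carbon path, 2.41 Å, is shorter than C1-C10, 2.58 Å. C1-C10 stands at 15% of its change in bond order at the transition state of the substituted carbon at substituted carbon path, and C3-C9 stands at 19% of its change in bond order.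

Where do the two saddle points sit along their paths? The transition state is early in both paths.

Back to the two barriers, side by side. The barrier in electronic energy above the separated molecules at ωB97M-V/def2-TZVP//B3LYP-D3(BJ)/def2-SVP in the gas phase of the substituted carbon at substituted carbon path and that of the substituted carbon at unsubstituted carbon path lie 0.8 kcal/mol apart, which counts as about the same. The substituted carbon at unsubstituted carbon path and the substituted carbon at substituted carbon path lie too close to name a winner.

What about the other end of each path, the two ring products? The reaction energy in electronic energy between the separate, relaxed molecules of the two sides at ωB97M-V/def2-TZVP//B3LYP-D3(BJ)/def2-SVP in the gas phase on the substituted carbon at unsubstituted carbon path, -82.7 kcal/mol, and that on the substituted carbon at substituted carbon path, -81.9 kcal/mol, are about the same.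

One last look at the barriers. The barrier in electronic energy above the separated molecules at B3LYP-D3(BJ)/def2-SVP in the gas phase on the substituted carbon at unsubstituted carbon path, -4.4 kcal/mol, and that on the substituted carbon at substituted carbon path, -4.5 kcal/mol, are about the same.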